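`C1C=C2[C@@H](C=C)[C@@H](OC=C2C(O1)=O)[O:5][C@H:7]1[C@H:3]([O:4]C(C)=O)[C@@H:10]([O:9]C(=O)C)[C@@H:6]([C@H:1]([O:11]1)[CH2:8]F)[O:2]C(=O)C`

The ring C7-C3-C10-C6-C1-O11 carries the motion in `C1C=C2[C@@H](C=C)[C@@H](OC=C2C(O1)=O)[O:5][C@H:7]1[C@H:3]([O:4]C(C)=O)[C@@H:10]([O:9]C(=O)C)[C@@H:6]([C@H:1]([O:11]1)[CH2:8]F)[O:2]C(=O)C`. The step is a tetrahydropyran ring passing out of its chair. Its oxygen, O11, joins C7 to C1, and every other ring member is a carbon bearing a substituent. C7 is an acetal carbon: it holds O11 and O5, and O5 leads to a second acetal carbon in the aglycone, where an enol ether ring is fused to an unsaturated lactone ring and a vinyl group hangs beside the fusion. Acetate groups sit on C3, C10 and C6 through O4, O9 and O2, and C1 carries the fluoromethyl group through C8. A neural network potential named OrbMol v2 supplied both energies and geometries. Where do these substituents stand in the starting chair? Which shape does the ring reach when it leaves that chair? How does the puckering amplitude run along the path, and what does the step cost in energy? O5 on C7 is equatorial, O4 on C3 is equatorial, O9 on C10 is equatorial, O2 on C6 is equatorial and C8 on C1 is equatorial in the starting chair. From the chair the ring moves to a twist-boat. The ring's puckering amplitude moves from 0.57 Å through 0.54 Å at the transition state to 0.73 Å. The potential was built to copy ωB97M-V in def2-TZVPD. The energies at the chair, at the saddle point and in the twist-boat complete the walk along this path. Counting starts at the starting minimum, with gas-phase electronic energy. The ring climbs from the chair to the transition state over a 7.5 kcal/mol barrier. A single starting conformer underlies the barrier. The second minimum sits 1.7 kcal/mol above the first. The twist-boat minimum carries 5.8 kcal/mol for the reverse step. This is the first leg of a ring inversion; the way on to the other chair was not computed.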